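Look at what sits on the reacting atoms in this drawing: `C[C@H:2]1[CH:8]=[C:6](c2ccc(F)cc2)[CH2:1][S:4]1(=O)=O>>C/[CH:2]=[CH:8]\[C:6](c1ccc(F)cc1)=[CH2:1].O=[S:4]=O`. The step drawn here, read from left to right, is a cheletropic loss of sulfur dioxide from a 3-sulfolene to a diene.

What do you find at the two carbons bonded to sulfur? C2 carries a methyl group and one hydrogen, and it is a stereocentre as drawn. C1 is a methylene carbon with two hydrogens. And what stands next to them? C8 carries one hydrogen, and C6 carries a para-fluorophenyl group. S4 bears two oxygens, each joined to it by a double bond.

How many molecules stand on the left? One, with its reacting atoms in a single ring. How many atoms does that ring hold? Five, of which four are carbons and one is sulfur, and the ring has one carbon-carbon double bond, between C8 and C6.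

And on the right? Two separate molecules. One is sulfur dioxide: S4 with its two oxygens, bonded to no carbon. The other is an open-chain diene that holds all four ring carbons.

Which bonds are gone? C2-S4 and C1-S4 break. Which bonds are new? On the product side, C2-C8 rises to a double bond and C6-C1 rises to a double bond, while C8-C6 drops to a single bond. C1 is now the methylene end of the diene, on C6. What has become of the stereocentre at C2? It is gone, and the double bond C2-C8 is drawn Z, with the methyl group and C6 on the same side.

Reaction energies are differences between the separate, relaxed molecules of the two sides; the energies are electronic, in the gas phase; only the level of the energy changes: the geometries are those of B3LYP-D3(BJ)/def2-SVP. For this step the calculation gives a reaction energy of 12.5 kcal/mol at B3LYP-D3(BJ)/def2-SVP and of 20.7 kcal/mol at ωB97M-V/def2-TZVP; that is a shift of +8.2 kcal/mol. In this class, with 493 steps counted, shifts run from +7.6 kcal/mol to +10.1 kcal/mol in eight cases of ten, with a median of +8.8 kcal/mol; this step, one of those counted, lies inside that span. As to a further step of the class, the estimate of the reaction energy at ωB97M-V/def2-TZVP is the value at B3LYP-D3(BJ)/def2-SVP plus 8.8 kcal/mol; the margin is 1.3 kcal/mol, that span's farthest reach from its median; it is the shift's spread that the margin measures: how near either level comes to the true value is another matter. This step by the rule: 12.5 kcal/mol plus 8.8 kcal/mol comes to 21.3 kcal/mol; at ωB97M-V/def2-TZVP the calculation gives 20.7 kcal/mol; 0.6 kcal/mol apart, inside the margin.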